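Groups first: in the reactant `N[C:1](N)=[N:8][C@@H:9](O)[NH2:7]`, C1 carries two amino groups and a double bond to N8, and next door C9 carries a hydrogen, a hydroxyl group and the amino group of N7, besides its single bond to N8. C9 is drawn as a stereocentre, and neither molecule has a formal charge. The product is `N[C:1](N)(/[N:8]=[CH:9]\O)[NH2:7]`. In this step a carbon-nitrogen bond forms, a carbon-nitrogen bond breaks, a carbon-nitrogen single bond becomes a double bond and a carbon-nitrogen double bond becomes a single bond; the steps of its class, steps that start from one molecule, taken from a public data set and computed anew, all share this pattern of bonds between the same elements. Of a structure only the changing bonds, and which of them have an atom in common, decide on membership; 10 non-hydrogen atoms is the largest member's size.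

Lay the two drawings side by side: N8 is the atom between C1 and C9, and the amino group of N7 stands on C9 in the reactant and on C1 in the product. C9-N7 breaks and C1-N7 forms. C1-N8 drops to a single bond, and C9-N8 rises to a double bond. At the saddle point C1, N7, C9 and N8 form a ring of four atoms. C1 now bears four nitrogens, each on a single bond; C9 now bears a hydrogen, a hydroxyl group and N8, with the stereocentre gone, and the hydroxyl group stands cis to C1 across the double bond as drawn.

Barriers from the minimum at the reactant end of the path, in electronic energy, in the gas phase, on geometries optimised at B3LYP-D3(BJ)/def2-SVP. This step's barrier reads 66.1 kcal/mol at M06-2X/def2-TZVP and 64.3 kcal/mol at ωB97M-V/def2-TZVP, a move by -1.8 kcal/mol. The 116 steps of its class computed alike show -1.6 kcal/mol in the median for that change, eight of ten between -2.4 kcal/mol and -0.6 kcal/mol: this step lies inside that span. For a next step of this class computed alike, add the class's median to its barrier at M06-2X/def2-TZVP and allow 1.0 kcal/mol either way for the barrier at ωB97M-V/def2-TZVP: of the steps counted, eight of ten or more bear that out. If nothing is added, this step's barrier at M06-2X/def2-TZVP is 1.8 kcal/mol off the one at ωB97M-V/def2-TZVP; once the median is added the distance is 0.2 kcal/mol (the sum: 64.5 kcal/mol): within the allowance. This step is itself among the 116 steps counted.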